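`FC(F)(F)c1ccc([C:8](=[O:3])[N-:4][N+:7]#[C:2]c2ccccc2)cc1`

Begin with the groups around the charged chain. C2 carries a plain phenyl ring and is drawn in a triple bond to the positively charged N7. O3 is the carbonyl oxygen on C8, and C8 also carries a benzene ring with a trifluoromethyl group in the para position. N4 bears the negative charge and links C8 to N7. So the chain runs O3, C8, N4, N7, C2, with the carbonyl oxygen at one end and the phenyl-bearing carbon at the other.

The step as drawn is `FC(F)(F)c1ccc([C:8](=[O:3])[N-:4][N+:7]#[C:2]c2ccccc2)cc1>>FC(F)(F)c1ccc(-[c:8]2[o:3][c:2](-c3ccccc3)[n:7][n:4]2)cc1`. The step drawn here, read from left to right, is a ring closure of an N-acyl nitrile imine to a 1,3,4-oxadiazole. The product has a five-membered ring holding one oxygen and two nitrogens, and both formal charges are gone. C2-O3 is the new bond. C8-O3 drops to a single bond, C2-N7 drops from a triple to a double bond, and N4-C8 gains double-bond character.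

Anyone who wants to make this ring has a few plain questions. How high is the barrier to the closure? From which point is it counted? How far does the figure move with the method, and how far with a solvent around the molecule?

For the figures that come next, energies are given in electronic energy at ωB97M-V/def2-TZVP//B3LYP-D3(BJ)/def2-SVP in the gas phase, unless something else is named, and a barrier is counted from the reactant at its lowest located minimum. The ring closure faces a barrier of 5.4 kcal/mol in electronic energy above the reactant at its lowest located minimum at ωB97M-V/def2-TZVP//B3LYP-D3(BJ)/def2-SVP in the gas phase.

Only one molecule goes in, so separated partners play no part. The path has a minimum of its own at the reactant end, and that is a second starting point. From there the calculation shows a barrier of 5.4 kcal/mol in electronic energy above the minimum at the reactant end of the path at ωB97M-V/def2-TZVP//B3LYP-D3(BJ)/def2-SVP in the gas phase.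

Now keep the geometries and change the method. On the geometries optimised at B3LYP-D3(BJ)/def2-SVP, the saddle point's and those of the minima on both sides, the barrier in electronic energy above the reactant at its lowest located minimum in the gas phase comes to 6.7 kcal/mol at B3LYP-D3(BJ)/def2-SVP, 8.1 kcal/mol at M06-2X/6-311+G(d,p), 7.2 kcal/mol at PBE0-D3(BJ)/def2-SVP, 7.2 kcal/mol at ωB97X-D/def2-TZVP and 5.4 kcal/mol at ωB97M-V/def2-TZVP. Each method can also be held against the one that built the geometries. In electronic energy in the gas phase, the change from B3LYP-D3(BJ)/def2-SVP to M06-2X/6-311+G(d,p)//B3LYP-D3(BJ)/def2-SVP raises the barrier, counted from the reactant at its lowest located minimum, by 1.5 kcal/mol. Next, in electronic energy in the gas phase, the change from B3LYP-D3(BJ)/def2-SVP to PBE0-D3(BJ)/def2-SVP//B3LYP-D3(BJ)/def2-SVP moves the barrier, counted from the reactant at its lowest located minimum, by 0.5 kcal/mol, which counts as about the same. Then, in electronic energy in the gas phase, the change from B3LYP-D3(BJ)/def2-SVP to ωB97X-D/def2-TZVP//B3LYP-D3(BJ)/def2-SVP moves the barrier, counted from the reactant at its lowest located minimum, by 0.5 kcal/mol, which counts as about the same.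

Last comes the solvent, treated with two continuum models in each of two solvents. In the first solvent, going from the gas phase to a conductor-like polarizable continuum model of acetonitrile at B3LYP-D3(BJ)/def2-SVP, in electronic energy, raises the barrier, counted from the reactant at its lowest located minimum, by 1.7 kcal/mol, and going from the gas phase to the SMD (solvation model based on density) continuum model of acetonitrile at B3LYP-D3(BJ)/def2-SVP, in electronic energy, raises the barrier, counted from the reactant at its lowest located minimum, by 1.8 kcal/mol. In the second, going from the gas phase to a conductor-like polarizable continuum model of toluene at B3LYP-D3(BJ)/def2-SVP, in electronic energy, moves the barrier, counted from the reactant at its lowest located minimum, by 0.9 kcal/mol, which counts as about the same, and going from the gas phase to the SMD (solvation model based on density) continuum model of toluene at B3LYP-D3(BJ)/def2-SVP, in electronic energy, raises the barrier, counted from the reactant at its lowest located minimum, by 1.5 kcal/mol.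

What remains is where the step leads, the closed ring of the product. The closure shows a reaction energy of -39.7 kcal/mol in electronic energy between the minima at the two ends of the path at ωB97M-V/def2-TZVP//B3LYP-D3(BJ)/def2-SVP in the gas phase. The step shows a reaction energy of -31.4 kcal/mol in electronic energy between the minima at the two ends of the path at B3LYP-D3(BJ)/def2-SVP in the gas phase.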